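On seeing the structures, the forecaster thought of a hydrogen hopping between two atoms that are already bonded to each other. The starting material `[H]/N=C1\OC[C@@]12[CH2:5][NH:3]2` is a spiro compound: a three-membered ring made of N3, C5 and the spiro carbon, joined at that carbon to a four-membered ring that holds the ring oxygen and the carbon of the imine group. In the step, H5 leaves C5 and lands on N3. C5-H5 breaks and N3-H5 forms. As drawn, the product `[H]/N=C1\OC[C@@]12[CH-:5][NH2+:3]2` has a positive formal charge on N3, which now bears two hydrogens, and a negative formal charge on C5. The reacting atoms N3, C5 and H5 form a ring of three atoms at the transition state.

The forecaster reasoned that H5 would have to bridge the bond between C5 and N3 on its way across, and it thought this the costliest kind of hydrogen migration. It reasoned that the negative charge on C5 would find no neighbouring group able to spread it out. The nitrogen lone pair was expected to be unwilling to take up a proton. With no surroundings to support separated charges, the product should lie high above the starting material. The forecaster concluded that the barrier would be very high, and that the transition state would look like the product. For the geometry, the forecaster pictured H5 roughly midway but leaning toward N3, and it expected a stretched bond to carbon beside an already rather short bond to nitrogen.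

Now to what the calculation gives for the geometry. The bond to carbon starts with C5-H5 measuring 1.10 Å at the reactant end of the path. The saddle point has N3-H5 at 1.18 Å and C5-H5 at 1.39 Å at the transition state. The new bond to nitrogen ends with N3-H5 measuring 1.02 Å at the product end of the path. As for the course of the reaction, the path runs in one stage.

How far have the two bonds changed at the saddle point? One convention is needed here: by bond order is meant the Wiberg bond order in the IAO basis, by charge the IAO charge, at B3LYP-D3(BJ)/def2-SVP. The calculation gives a bond order of 0.52 for N3-H5 at the transition state and a bond order of 0.38 for C5-H5. On that scale, the two forming and breaking bonds have made 59% of their change in bond order on average. The charges tell where the electrons go. The calculation puts -0.16 e on C5 at the reactant end of the path and -0.34 e on C5 at the transition state. For the migrating hydrogen it gives 0.14 e on H5 at the reactant end of the path and 0.27 e on H5 at the transition state.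

The energies come next, and for them the level is ωB97M-V/def2-TZVP//B3LYP-D3(BJ)/def2-SVP in the gas phase and the energies are given in electronic energy, unless something else is named; a barrier is counted from the minimum at the reactant end of the path. The calculation finds a 66.0 kcal/mol barrier in electronic energy above the minimum at the reactant end of the path at ωB97M-V/def2-TZVP//B3LYP-D3(BJ)/def2-SVP in the gas phase. For the step as a whole it gives a reaction energy of 50.5 kcal/mol in electronic energy between the minima at the two ends of the path at ωB97M-V/def2-TZVP//B3LYP-D3(BJ)/def2-SVP in the gas phase.

That leaves the guesses, one at a time. On the height of the climb, the blind forecast of 60.0 kcal/mol for the barrier in electronic energy above the minimum at the reactant end of the path at ωB97M-V/def2-TZVP//B3LYP-D3(BJ)/def2-SVP in the gas phase came out 6.0 kcal/mol too low. On the look of the saddle point, the blind forecast that the transition state would be late does not hold: the saddle point is central. On the bond to nitrogen, the blind forecast of 1.28 Å for N3-H5 at the transition state came out 0.10 Å too long, which counts as a hit. On the bond to carbon, the forecast of 1.40 Å for C5-H5 came out 0.01 Å too long, which counts as a hit.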